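`C[S@@:4](=[N:9]C(=O)c1ccco1)[C:7](C)(C)[CH3:5]`

Sulfur S4 carries three groups as drawn: a methyl group, a tert-butyl group attached through C7, and N9, joined to S4 by a double bond. N9 bears an acyl group whose carbonyl carbon is attached to a furan ring. C5 is one of the three methyl carbons on C7, and H5 is one of the hydrogens on C5. The reaction as drawn is `C[S@@:4](=[N:9]C(=O)c1ccco1)[C:7](C)(C)[CH3:5]>>C[S:4][NH:9]C(=O)c1ccco1.C[C:7](C)=[CH2:5]`.

As drawn, from left to right, this step is a syn elimination of a sulfilimine over five centres, the nitrogen taking the beta hydrogen, giving an alkene and a sulfenamide.

In the drawing, H5-N9 forms, H5-C5 breaks, C7-S4 breaks, C5-C7 rises to a double bond, and S4-N9 drops to a single bond.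

From these structures one would expect C7-S4 to be a weak bond at a tertiary carbon. The forecaster reasoned that the acyl group would draw electron density from N9 and make it a poorer base. That effect should raise the barrier somewhat. The forecaster judged that N9 would still be basic enough to abstract H5, and it reasoned from these effects to a figure for the barrier. The forecaster reasoned that H5-C5 breaking and H5-N9 forming would be essentially one event, with H5-C5 changing before H5-N9. The forecaster concluded that the transition state should be central. The forecaster reasoned that the cyclic geometry would couple all three bond changes through one saddle, so that the path should have no intermediate.

The setting, unless another is named: electronic energy, B3LYP-D3(BJ)/def2-SVP, the gas phase, with a barrier measured from the minimum at the reactant end of the path. Charges are IAO charges and bond orders are Wiberg bond orders in the IAO basis.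

How many stages does the path have? The blind forecast that the path would run in one stage holds: the path has a single stage.

The bonds to watch are H5-N9, H5-C5 and C7-S4: the point at 51% of the stretch of the path in which the bonds change has an electronic energy at B3LYP-D3(BJ)/def2-SVP in the gas phase of 18.1 kcal/mol above the minimum at the reactant end of the path, with 1.70 Å for H5-N9 (bond order 0.15), 1.15 Å for H5-C5 (0.76), 2.38 Å for C7-S4 (0.54).

Where does the transition state lie? The transition state comes at 65% of the stretch of the path in which the bonds change. The blind forecast that the transition state would be central holds: judged by how far the bond changes have come at the transition state, 44% on average (under 40% early, over 60% late), the transition state is central; the per cent of the stretch says where it lies on the way, which is another measure.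

And do the two bonds at H5 change together or one after the other? The blind forecast that H5-C5 would change before H5-N9 along the path does not hold: along the path H5-C5 and H5-N9 change together. In the calculation, H5-C5 reaches half of its change at 68% of the stretch of the path in which the bonds change, and H5-N9 reaches half of its change at 69% of that stretch. At the saddle point itself, H5-C5 and H5-N9 are about equally far along at the transition state.

How high is the barrier? The calculation gives a 32.1 kcal/mol barrier at ωB97M-V/def2-TZVP//B3LYP-D3(BJ)/def2-SVP in the gas phase, in electronic energy, above the minimum at the reactant end of the path. The profile of the path itself has a 19.7 kcal/mol barrier at B3LYP-D3(BJ)/def2-SVP in the gas phase, in electronic energy, above the minimum at the reactant end of the path. The blind forecast of 28.0 kcal/mol for the barrier in electronic energy above the minimum at the reactant end of the path at B3LYP-D3(BJ)/def2-SVP in the gas phase lies 8.3 kcal/mol over the calculated value.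

The same three bonds, H5-N9, H5-C5 and C7-S4, come up once more: the point at 98% of the stretch of the path in which the bonds change has an electronic energy at B3LYP-D3(BJ)/def2-SVP in the gas phase of 1.1 kcal/mol below the minimum at the reactant end of the path, with 1.03 Å for H5-N9 (bond order 0.82), 1.92 Å for H5-C5 (0.06), 2.73 Å for C7-S4 (0.07). From the point at 98% of that stretch the energy has 11.4 kcal/mol yet to fall to the minimum at the product end of the path. The step has a -12.5 kcal/mol reaction energy at B3LYP-D3(BJ)/def2-SVP in the gas phase, in electronic energy, between the minima at the two ends of the path. With the geometries unchanged, a better level, ωB97M-V/def2-TZVP, gives this step a reaction energy of -5.4 kcal/mol.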